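What sits on or next to the reacting atoms in `O/[CH:3]=[CH:4]/[CH3:1].C[C:5](C)=[NH:9]>>C[C:5](C)([NH2:9])[CH:3](O)[CH:4]=[CH2:1]`? In the enol `[CH3:1]/[CH:4]=[CH:3]/O`, C3 bears the hydroxyl group and one hydrogen and is doubly bonded to C4. C4 bears one hydrogen and the methyl carbon C1, and H1 is one of the three hydrogens on C1. In the imine `C[C:5](C)=[NH:9]`, C5 bears two methyl groups and is doubly bonded to N9, which bears one hydrogen.

To which set of steps does this one belong? Steps of two public data sets, computed anew, with the same pattern of forming, breaking and order-changing bonds between the same elements make up its class.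

Which bonds form and which break? Two bonds form: the new bond C5-C3 joins the two molecules, and the new bond N9-H1 gives N9 its second hydrogen. One bond breaks: C1-H1 is lost.

What becomes of the double bonds as drawn? C3-C4 drops to a single bond, and C5-N9 drops to a single bond. C1-C4 rises to a double bond. No bond to oxygen changes, and the two methyl groups stay on C5.

How do the reacting atoms stand at the saddle point? They form a ring of six atoms: C3, C4, C1, H1, N9 and C5.

What is new in the product `[CH2:1]=[CH:4][CH:3](O)[C:5](C)(C)[NH2:9]`? The two halves are now linked through C5-C3. C3 bears the hydroxyl group, one hydrogen, C5 and a vinyl group made of C4 and C1, with C1 as its methylene end. C5 bears its two methyl groups, C3 and an amino group, whose nitrogen N9 carries two hydrogens.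

The geometries come from B3LYP-D3(BJ)/def2-SVP; the barriers, electronic energies in the gas phase, count from the separated molecules. At B3LYP/def2-SVP this step's barrier is 34.0 kcal/mol, at B3LYP-D3(BJ)/def2-SVP 25.6 kcal/mol: a move by -8.4 kcal/mol. For that change the class's median is -6.9 kcal/mol over 52 steps computed alike; eight of ten lie between -8.7 kcal/mol and -5.7 kcal/mol; this step lies inside that span. A next step of this class computed alike: its barrier at B3LYP/def2-SVP plus the class's median, give or take 1.8 kcal/mol, is what to expect at B3LYP-D3(BJ)/def2-SVP: it held in eight of ten or more of these steps. On this step itself 34.0 kcal/mol with the median added gives 27.1 kcal/mol, 1.5 kcal/mol from the 25.6 kcal/mol at B3LYP-D3(BJ)/def2-SVP: within that allowance; taken as it is, the barrier at B3LYP/def2-SVP misses that at B3LYP-D3(BJ)/def2-SVP by 8.4 kcal/mol; this step is one of the 52 steps counted.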